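What does it cost to exchange the group on one ring carbon of this large molecule? Here is the step as drawn: `CC(C)(C)NCCn1c(Sc2nc3ccc[c:4]([Cl:2])c3s2)nc2c(N)ncnc21.C[S-:8]>>CC(C)(C)NCCn1c(Sc2nc3ccc[c:4]([S:8]C)c3s2)nc2c(N)ncnc21.[Cl-:2]`. The reaction is an attack of an anionic nucleophile on an aromatic carbon that bears a halogen.

Read the structures. C4 belongs to the six-membered ring of a fused pair of rings and carries Cl2. What are its neighbours? One is a ring carbon bearing hydrogen; the other is the fusion carbon that holds the sulfur of the five-membered ring. And the rest of the substrate? A bridging sulfur sits on the five-membered ring, at the carbon between its nitrogen and its sulfur. That bridge joins a second fused ring system, which bears an amino group and a side chain with a tert-butyl group. The methanethiolate has its negative charge on S8. Compare the two sides and you see two bond changes: C4-S8 forms and C4-Cl2 breaks.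

So you have some open questions. How long are these two bonds at the transition state? How far has each one changed there? Which partner gives electrons? And how high is the barrier?

Take two reference distances: the calculation has a C4-Cl2 distance of 1.72 Å at the reactant end of the path and a C4-S8 distance of 1.77 Å at the product end of the path. Against those two, the optimised structure has C4-S8 at 2.40 Å and C4-Cl2 at 1.79 Å at the transition state.

How far has each bond changed? You need one convention here: bond orders (Wiberg) and charges are from GFN2-xTB. The calculation gives a C4-S8 bond order of 0.36 at the transition state and a C4-Cl2 bond order of 0.90.

Who supplies the electrons? The methanethiolate has given up charge at the transition state, and the substrate has taken up charge at the transition state.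

Now to the question we opened with. Geometries and energies were computed with OrbMol v2, a neural network potential. Numbers mean electronic energy, gas phase, with barriers from the complex of the two partners, unless said otherwise. The step has a barrier of 6.2 kcal/mol. And the products? For them you get a reaction energy that comes to -36.6 kcal/mol between the minima at the two ends of the path, where the products lie together as one complex. Only one starting conformer was followed. The potential was trained to reproduce ωB97M-V/def2-TZVPD results. A fit to DFT on like steps lowered the energy of the saddle point by three tenths of a kcal/mol.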